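Note to self, on one saddle point and the many numbers it carries.

Groups first. In `C/[N+:5]([CH2-:3])=[CH:6]/C`, N5 carries a methyl group and is flanked by C3, a bare methylene end with the formal negative charge, and by C6, which bears a methyl group and is drawn double to the positive N5. In `C/[CH:1]=[CH:8]\CO`, the alkene carbon C1 bears a methyl group and C8 bears a hydroxymethyl group.

The whole step as drawn: `C/[N+:5]([CH2-:3])=[CH:6]/C.C/[CH:1]=[CH:8]\CO>>C[N:5]1[CH2:3][C@H:1](C)[C@H:8](CO)[C@H:6]1C`

Two bonds form, C6-C8 and C3-C1. C6-N5 drops to a single bond, and C8-C1 drops to a single bond. The product ring has five atoms: N5, C3, C1, C8 and C6.

As drawn, from left to right, this step is a 1,3-dipolar cycloaddition of an azomethine ylide to an alkene.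

The saddle point treated here is the endo one, with methyl as the reference group. So there is one structure to think about, and the open questions are all about how to quote its height. What is the barrier of this step? In which kind of energy is it counted, and from which starting point?

Time to fix a convention. Energies are given in electronic energy at ωB97M-V/def2-TZVP//B3LYP-D3(BJ)/def2-SVP in the gas phase and a barrier is counted from the separated molecules, unless something else is named. On that convention the calculation gives a barrier of 2.3 kcal/mol in electronic energy above the separated molecules at ωB97M-V/def2-TZVP//B3LYP-D3(BJ)/def2-SVP in the gas phase.

Now walk through the kinds of energy, one term at a time, keeping the same saddle point and the same separated partners as the reference. Zero-point energy is the vibrational energy that a molecule keeps even in its lowest vibrational state, and a bare electronic energy leaves it out. Include it and the saddle point stands at a barrier of 5.0 kcal/mol in electronic energy with zero-point energy above the separated molecules at ωB97M-V/def2-TZVP//B3LYP-D3(BJ)/def2-SVP in the gas phase.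

Enthalpy is the next kind, with a barrier of 3.9 kcal/mol in enthalpy above the separated molecules at ωB97M-V/def2-TZVP//B3LYP-D3(BJ)/def2-SVP in the gas phase.

Free energy comes after that, and here the computed figure is a barrier of 18.5 kcal/mol in free energy (harmonic, 1 atm) above the separated molecules at ωB97M-V/def2-TZVP//B3LYP-D3(BJ)/def2-SVP in the gas phase.

What happens once the low modes get their own treatment? The answer is a barrier of 18.7 kcal/mol in free energy (low modes after Grimme, 1 atm) above the separated molecules at ωB97M-V/def2-TZVP//B3LYP-D3(BJ)/def2-SVP in the gas phase.

The standard state is the remaining switch. The harmonic treatment then has a barrier of 16.6 kcal/mol in free energy (harmonic, 1 M) above the separated molecules at ωB97M-V/def2-TZVP//B3LYP-D3(BJ)/def2-SVP in the gas phase, and the treatment of the low modes has a barrier of 16.8 kcal/mol in free energy (low modes after Grimme, 1 M) above the separated molecules at ωB97M-V/def2-TZVP//B3LYP-D3(BJ)/def2-SVP in the gas phase.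

Next question: where does the count start? A second starting point gives the step a barrier of 10.4 kcal/mol in electronic energy above the complex of the two partners at ωB97M-V/def2-TZVP//B3LYP-D3(BJ)/def2-SVP in the gas phase. In free energy, the same starting point carries a barrier of 13.3 kcal/mol in free energy (harmonic, 1 M) above the complex of the two partners at ωB97M-V/def2-TZVP//B3LYP-D3(BJ)/def2-SVP in the gas phase.

How far apart do the two starting points lie? Counted from the complex of the two partners the barrier in electronic energy at B3LYP-D3(BJ)/def2-SVP in the gas phase is 11.0 kcal/mol higher than counted from the separated molecules. Keep basis-set superposition in mind: with a double-zeta basis, partners that sit close use each other's basis functions, so the complex and the saddle point both come out a few kcal/mol too low relative to the separated molecules.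

Last, where does the step lead? The step has a reaction energy that comes to -50.1 kcal/mol in electronic energy between the minima at the two ends of the path at B3LYP-D3(BJ)/def2-SVP in the gas phase. The step also has a reaction energy that comes to -57.9 kcal/mol in electronic energy between the minima at the two ends of the path at ωB97M-V/def2-TZVP//B3LYP-D3(BJ)/def2-SVP in the gas phase.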